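Study notes on one step: `C[CH:4]=[N+:9]=[N-:1].C/[CH:5]=[CH:3]/CO>>C[C@H:4]1[N:9]=[N:1][C@@H:5](C)[C@@H:3]1CO`.

Groups first. C4 is the carbon end of the diazo unit and carries a methyl group and one hydrogen. N9 is the middle nitrogen with the formal plus charge, and N1 is the terminal nitrogen with the formal minus charge. On the alkene side, C5 carries a methyl group and C3 carries a hydroxymethyl group, and each of these two carbons also has one hydrogen.

Now across the arrow. C4 is joined to C3 and N1 is joined to C5, so a ring closes through C4, N9, N1, C5 and C3. The two new bonds are C4-C3 and N1-C5. C4-N9 drops to a single bond, and so does C3-C5. The product as drawn carries no formal charges.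

As drawn, from left to right, this step is a 1,3-dipolar cycloaddition of a diazo compound to an alkene.

Where the structures come from: the saddle point and the minima on both sides were optimised at B3LYP-D3(BJ)/def2-SVP. At the saddle point the reacting atoms form a ring of five atoms. Every other level here is a single point on those geometries.

Open questions for these notes: how high is the barrier at the geometry's own level, what is the reaction energy there, what does each other level give, and how large is each shift?

The level is B3LYP-D3(BJ)/def2-SVP in the gas phase, the energies are given in electronic energy and a barrier is counted from the separated molecules, unless something else is named. The step has a barrier that comes to 10.9 kcal/mol in electronic energy above the separated molecules at B3LYP-D3(BJ)/def2-SVP in the gas phase. Between its two ends the calculation gives a -36.1 kcal/mol reaction energy in electronic energy between the separate, relaxed molecules of the two sides at B3LYP-D3(BJ)/def2-SVP in the gas phase.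

Three other levels share one functional and differ in basis set. I take them one basis set after another.

The first of the three delivers a barrier that comes to 12.3 kcal/mol in electronic energy above the separated molecules at M06-2X/6-31G(d)//B3LYP-D3(BJ)/def2-SVP in the gas phase. For the two ends of the step it has a -45.0 kcal/mol reaction energy in electronic energy between the separate, relaxed molecules of the two sides at M06-2X/6-31G(d)//B3LYP-D3(BJ)/def2-SVP in the gas phase. Set against B3LYP-D3(BJ)/def2-SVP, M06-2X/6-31G(d)//B3LYP-D3(BJ)/def2-SVP raises the barrier, counted from the separated molecules, by 1.4 kcal/mol; both barriers are in electronic energy in the gas phase.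

The second of the series comes out with a barrier that comes to 13.4 kcal/mol in electronic energy above the separated molecules at M06-2X/6-311+G(d,p)//B3LYP-D3(BJ)/def2-SVP in the gas phase. This single point also returns a -41.4 kcal/mol reaction energy in electronic energy between the separate, relaxed molecules of the two sides at M06-2X/6-311+G(d,p)//B3LYP-D3(BJ)/def2-SVP in the gas phase. Set against B3LYP-D3(BJ)/def2-SVP, M06-2X/6-311+G(d,p)//B3LYP-D3(BJ)/def2-SVP raises the barrier, counted from the separated molecules, by 2.5 kcal/mol; both barriers are in electronic energy in the gas phase.

Third in the series, I note a barrier that comes to 16.1 kcal/mol in electronic energy above the separated molecules at M06-2X/def2-TZVP//B3LYP-D3(BJ)/def2-SVP in the gas phase. Beside it goes a -38.2 kcal/mol reaction energy in electronic energy between the separate, relaxed molecules of the two sides at M06-2X/def2-TZVP//B3LYP-D3(BJ)/def2-SVP in the gas phase. Set against B3LYP-D3(BJ)/def2-SVP, M06-2X/def2-TZVP//B3LYP-D3(BJ)/def2-SVP raises the barrier, counted from the separated molecules, by 5.2 kcal/mol; both barriers are in electronic energy in the gas phase.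

The remaining pair also shares one functional and differs in basis set.

The first of this pair has a barrier that comes to 10.5 kcal/mol in electronic energy above the separated molecules at PBE0-D3(BJ)/def2-SVP//B3LYP-D3(BJ)/def2-SVP in the gas phase. Its entry for the two ends of the step is a -43.9 kcal/mol reaction energy in electronic energy between the separate, relaxed molecules of the two sides at PBE0-D3(BJ)/def2-SVP//B3LYP-D3(BJ)/def2-SVP in the gas phase. Set against B3LYP-D3(BJ)/def2-SVP, PBE0-D3(BJ)/def2-SVP//B3LYP-D3(BJ)/def2-SVP moves the barrier, counted from the separated molecules, by 0.4 kcal/mol: the two values count as about the same; both barriers are in electronic energy in the gas phase.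

The second of the pair closes the list with a barrier that comes to 12.5 kcal/mol in electronic energy above the separated molecules at PBE0-D3(BJ)/def2-TZVP//B3LYP-D3(BJ)/def2-SVP in the gas phase. Next to that I write down a -41.6 kcal/mol reaction energy in electronic energy between the separate, relaxed molecules of the two sides at PBE0-D3(BJ)/def2-TZVP//B3LYP-D3(BJ)/def2-SVP in the gas phase. Set against B3LYP-D3(BJ)/def2-SVP, PBE0-D3(BJ)/def2-TZVP//B3LYP-D3(BJ)/def2-SVP raises the barrier, counted from the separated molecules, by 1.6 kcal/mol; both barriers are in electronic energy in the gas phase.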